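Let us put the step on the board: `O=C(C(F)F)[N:7]1[CH:3]=[CH:5][CH2:6]1>>O=C(C(F)F)/[N:7]=[CH:3]/[CH:5]=[CH2:6]`. N7 carries the difluoroacetyl group, and it is the only substituent on the ring. C3 is bonded to N7 and holds one hydrogen, C5 also holds one hydrogen, and C6 is a methylene carbon bonded to both C5 and N7. The ring as drawn has four atoms. The step drawn here, read from left to right, is a ring opening of N-acyl-2-azetines to N-acyl-1-azadienes. In the drawing, N7-C6 breaks. N7-C3 rises to a double bond, C5-C6 rises to a double bond, and C3-C5 drops to a single bond.

We have the saddle point and the minima on both sides optimised at B3LYP-D3(BJ)/def2-SVP, and every other level here is a single point on those geometries. How high is the barrier at each level? How far does the number differ from one level to the next? And where does the open chain lie relative to the ring?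

For our convention, the level is B3LYP-D3(BJ)/def2-SVP in the gas phase, the energies are given in electronic energy and a barrier is counted from the reactant at its lowest located minimum, unless something else is named.

We take the shifts first. In electronic energy in the gas phase, the change from B3LYP-D3(BJ)/def2-SVP to B3LYP/6-31G(d)//B3LYP-D3(BJ)/def2-SVP lowers the barrier, counted from the reactant at its lowest located minimum, by 2.0 kcal/mol. Next on the board, in electronic energy in the gas phase, the change from B3LYP-D3(BJ)/def2-SVP to B3LYP-D3(BJ)/6-31G(d)//B3LYP-D3(BJ)/def2-SVP lowers the barrier, counted from the reactant at its lowest located minimum, by 2.0 kcal/mol. Now we swap the functional and keep the basis set of the geometry's own level: in electronic energy in the gas phase, the change from B3LYP-D3(BJ)/def2-SVP to ωB97X-D/def2-SVP//B3LYP-D3(BJ)/def2-SVP raises the barrier, counted from the reactant at its lowest located minimum, by 5.7 kcal/mol. With that functional on the other basis set, in electronic energy in the gas phase, the change from B3LYP-D3(BJ)/def2-SVP to ωB97X-D/def2-TZVP//B3LYP-D3(BJ)/def2-SVP raises the barrier, counted from the reactant at its lowest located minimum, by 3.1 kcal/mol. The last entry on our list is this: in electronic energy in the gas phase, the change from B3LYP-D3(BJ)/def2-SVP to ωB97M-V/def2-TZVP//B3LYP-D3(BJ)/def2-SVP raises the barrier, counted from the reactant at its lowest located minimum, by 1.5 kcal/mol.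

Now the barriers themselves, in the same order. Our starting point is a barrier of 36.1 kcal/mol in electronic energy above the reactant at its lowest located minimum at B3LYP-D3(BJ)/def2-SVP in the gas phase. The first single point gives a barrier of 34.1 kcal/mol in electronic energy above the reactant at its lowest located minimum at B3LYP/6-31G(d)//B3LYP-D3(BJ)/def2-SVP in the gas phase. Beside it we write a barrier of 34.1 kcal/mol in electronic energy above the reactant at its lowest located minimum at B3LYP-D3(BJ)/6-31G(d)//B3LYP-D3(BJ)/def2-SVP in the gas phase. Then comes a barrier of 41.8 kcal/mol in electronic energy above the reactant at its lowest located minimum at ωB97X-D/def2-SVP//B3LYP-D3(BJ)/def2-SVP in the gas phase. The next line of the board has a barrier of 39.2 kcal/mol in electronic energy above the reactant at its lowest located minimum at ωB97X-D/def2-TZVP//B3LYP-D3(BJ)/def2-SVP in the gas phase. We close the column with a barrier of 37.6 kcal/mol in electronic energy above the reactant at its lowest located minimum at ωB97M-V/def2-TZVP//B3LYP-D3(BJ)/def2-SVP in the gas phase.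

That leaves the product, taken in the same order. We start from a reaction energy of -9.5 kcal/mol in electronic energy between the reactant and the product, each at its lowest located minimum at B3LYP-D3(BJ)/def2-SVP in the gas phase. The single points begin with a reaction energy of -12.0 kcal/mol in electronic energy between the reactant and the product, each at its lowest located minimum at B3LYP/6-31G(d)//B3LYP-D3(BJ)/def2-SVP in the gas phase. Next stands a reaction energy of -11.2 kcal/mol in electronic energy between the reactant and the product, each at its lowest located minimum at B3LYP-D3(BJ)/6-31G(d)//B3LYP-D3(BJ)/def2-SVP in the gas phase. Then we note a reaction energy of -4.6 kcal/mol in electronic energy between the reactant and the product, each at its lowest located minimum at ωB97X-D/def2-SVP//B3LYP-D3(BJ)/def2-SVP in the gas phase. After it comes a reaction energy of -8.3 kcal/mol in electronic energy between the reactant and the product, each at its lowest located minimum at ωB97X-D/def2-TZVP//B3LYP-D3(BJ)/def2-SVP in the gas phase. The final entry is a reaction energy of -9.3 kcal/mol in electronic energy between the reactant and the product, each at its lowest located minimum at ωB97M-V/def2-TZVP//B3LYP-D3(BJ)/def2-SVP in the gas phase.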